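In `CC(C)(C)[N+:5](=[CH2:8])[O-:7].CS[C:4]#[C:2]C>>CS[C:4]1=[C:2](C)[O:7][N:5](C(C)(C)C)[CH2:8]1` the bonds to be made are C8-C4 and O7-C2, and no bond has to be broken outright: C8-N5 drops to a single bond, and C4-C2 drops to a double bond. The atoms that react are a chain of three, C8, N5 and O7, in one molecule and a pair, C4 and C2, in the other. The molecule with the chain is a nitrone. Its C8 is a methylene end with two hydrogens and no other substituent, double-bonded to N5. N5 bears a formal positive charge and a tert-butyl group, and the O7 attached to it bears a formal negative charge. The other molecule is an alkyne with a substituent on each of its two triply bonded carbons: C4 bears a methylthio group, attached through sulfur, and C2 bears a methyl group. The product contains one new ring of five atoms, with oxygen and nitrogen as neighbours. In that ring C8 is a saturated methylene carbon, C4 and C2 are the doubly bonded pair, and N5 and O7 carry no formal charge.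

Of this reaction's class 57 reactions are computed by us and summarised on a card (the numbers of one class's reactions, counted together); each is, as drawn, a 1,3-dipolar cycloaddition of a nitrone to an alkyne; these reactions all pair a nitrone with a disubstituted alkyne. At ωB97M-V/def2-TZVP//B3LYP-D3(BJ)/def2-SVP in the gas phase, all energies are electronic; a barrier counts from the separated molecules. From 6.5 kcal/mol to 14.5 kcal/mol run the middle eight tenths of the card's barriers; the median of all is 12.0 kcal/mol. Tried on its own members, each left out in turn, the median of the others misses the calculated barrier by 2.3 kcal/mol on the mean; 61% of these estimates lie within two kcal/mol. This reaction's own estimate, made without it, is 12.0 kcal/mol. This reaction's barrier from the calculation itself is 10.4 kcal/mol. This barrier lies inside the span in which eight of ten of the card's barriers lie. At 1.6 kcal/mol too high, the estimate's miss is smaller than the card's mean error of 2.3 kcal/mol. At the saddle point, for C8-C4 eight of ten of the card's reactions have 2.07 Å to 2.28 Å, the card estimates 2.20 Å, and the calculation gives 2.20 Å; for O7-C2 eight of ten of the card's reactions have 2.02 Å to 2.32 Å, the card estimates 2.12 Å, and the calculation gives 2.10 Å.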